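The question is which bonds change in the step `C[C:3]#[N+:5][N-:6]/[CH:2]=[N:9]/c1ccccc1F>>C[c:3]1[n:5][n:6][cH:2][n:9]1-c1ccccc1F`, and how high its barrier is. A methyl group sits on C3, one hydrogen sits on C2, and a phenyl ring with fluorine ortho to the ring carbon bonded to N9 sits on N9. The step drawn here, read from left to right, is a ring closure of an N-imidoyl nitrile imine to a 4H-1,2,4-triazole. The reactant holds an open chain of five atoms: C3, N5, N6, C2 and N9. C3 is triply bonded to N5, N5 is singly bonded to N6, N6 is singly bonded to C2, and C2 is doubly bonded to N9. N5 carries a formal positive charge and N6 a formal negative charge. The ends of this chain are C3 and N9, and the one bond that must form joins them: C3-N9 closes the ring. In the same step C3-N5 drops to a double bond, N6-C2 rises to a double bond, and C2-N9 drops to a single bond. The new ring of the product `C[c:3]1[n:5][n:6][cH:2][n:9]1-c1ccccc1F` has five members and carries no formal charge; N9 now has bonds to C2, C3 and the fluorophenyl group.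

B3LYP-D3(BJ)/def2-SVP for energies, geometries and harmonic frequencies alike, an ideal gas at 298.15 K and 1 atm; in this class one molecule passes through the saddle point, and barriers count from the reactant at its lowest located minimum. Three terms lead from the electronic barrier to the free energy of activation: zero-point energy, thermal enthalpy, and minus the temperature times the entropy, each as a change. In free energy the barrier of this step reads 5.5 kcal/mol, in electronic energy 4.2 kcal/mol: they differ by the correction, +1.3 kcal/mol. The corrections of 65 counted steps of the class have a median of +0.6 kcal/mol; four fifths lie from 0.0 kcal/mol to +1.2 kcal/mol; the step told here lies over that range. Add 0.6 kcal/mol to a further step's electronic barrier to estimate its barrier in free energy; of the class's counted steps at least four in five lay within the margin, 0.6 kcal/mol. 4.2 kcal/mol plus 0.6 kcal/mol makes 4.8 kcal/mol; computed: 5.5 kcal/mol; the gap, 0.7 kcal/mol, lies outside the margin.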